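The question is this: when the methyl-bearing six-membered lactone loses carbon dioxide and opens to a methoxy diene, which path has the lower barrier, the one to the E-alkene or the one to the Z-alkene, and how far have the changing bonds come at each transition state?

Start with the structures as drawn. In `CO[C:7]1=[CH:6][C@@H:9](C)[C:4](=O)[O:5][CH2:3]1` the ring has six members. C9 carries a methyl group and one hydrogen and is joined to the carbonyl carbon C4. C4 bears the carbonyl oxygen and is bonded to the ring oxygen O5. O5 is joined to the methylene carbon C3, and C3 is joined to C7. C7 carries the methoxy group and is double-bonded to C6, which bears one hydrogen. The other reactant, `CO[C:7]1=[CH:6][C@H:9](C)[C:4](=O)[O:5][CH2:3]1`, carries the same groups and differs in its configuration at C9. These are mirror images, and either enantiomer can take either path.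

Two bonds break: C9-C4 and C3-O5. C4, O5 and the carbonyl oxygen leave as `O=[C:4]=[O:5]`, and O5-C4 rises to a double bond. The chain of C3, C7, C6 and C9 stays behind with its methoxy and methyl groups: C7-C3 rises to a double bond, C9-C6 rises to a double bond, and C6-C7 drops to a single bond. These changes are common to both paths. What differs is the alkene that results: the E-alkene path, `CO[C:7]1=[CH:6][C@@H:9](C)[C:4](=O)[O:5][CH2:3]1>>CO[C:7](/[CH:6]=[CH:9]/C)=[CH2:3].O=[C:4]=[O:5]`, ends in `C=C(/C=C/C)OC`, and the Z-alkene path, `CO[C:7]1=[CH:6][C@H:9](C)[C:4](=O)[O:5][CH2:3]1>>CO[C:7](/[CH:6]=[CH:9]\C)=[CH2:3].O=[C:4]=[O:5]`, ends in `C=C(/C=C\C)OC`.

From the structures one would expect the comparison to rest on two transition-state geometries. The forecaster pictured the methyl on C9 set outward in one and inward in the other. The outward methyl should relax smoothly into the E-alkene, with no neighbour on its side of the double bond. The inward methyl should pass close to C3 and, the forecaster mistakenly thought, to the hydrogen on C6, from which it in fact turns away. It would lead to the Z-alkene and carry part of that alkene's built-in penalty into the transition state. The forecaster expected that the E-alkene path would have the lower barrier, and it guessed a size for the gap.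

What follows is electronic energy at ωB97M-V/def2-TZVP on geometries from B3LYP-D3(BJ)/def2-SVP in the gas phase wherever nothing else is named, with each barrier counted from the reactant at its lowest located minimum. The blind forecast that the E-alkene path would have the lower barrier holds: the barrier in electronic energy above the reactant at its lowest located minimum at ωB97M-V/def2-TZVP//B3LYP-D3(BJ)/def2-SVP in the gas phase on the E-alkene path, 49.5 kcal/mol, is lower than that on the Z-alkene path, 55.8 kcal/mol. On the size of the gap, the blind forecast of 3.0 kcal/mol for the gap by which the E-alkene path would lie below the other, both barriers taken in electronic energy above the reactant at its lowest located minimum at ωB97M-V/def2-TZVP//B3LYP-D3(BJ)/def2-SVP in the gas phase, came out 3.3 kcal/mol too small. In answer to the question, the E-alkene path is favoured over the Z-alkene path, of the paths computed, and the barrier in electronic energy above the reactant at its lowest located minimum at ωB97M-V/def2-TZVP//B3LYP-D3(BJ)/def2-SVP in the gas phase of the E-alkene path lies 6.3 kcal/mol below that of the Z-alkene path.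

Now the transition states. The bond orders are of Wiberg's kind, in the IAO basis and the charges are IAO charges, at B3LYP-D3(BJ)/def2-SVP. Of the two breaking bonds, the calculation finds lengths of 1.77 Å for C9-C4 and 2.13 Å for C3-O5 at the E-alkene transition state. At the E-alkene transition state, C9-C4 is less advanced than C3-O5. For the other path the optimised structure has lengths of 1.75 Å for C9-C4 and 2.17 Å for C3-O5 at the Z-alkene transition state. At the Z-alkene transition state, C9-C4 is less advanced than C3-O5. As for position on the path, the transition state is central in both paths.

Comparing the two structures, C3-O5 at the E-alkene transition state, 2.13 Å, is shorter than that bond at the Z-alkene transition state, 2.17 Å. Beyond that bond, the two paths are about the same in the C9-C4 distance, the charge on C9, the charge on C3, the charge on O5 and the charge on C4, all at the transition state.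

Now the overall reaction: the reaction energy in electronic energy between the separate, relaxed molecules of the two sides at ωB97M-V/def2-TZVP//B3LYP-D3(BJ)/def2-SVP in the gas phase on the Z-alkene path, 1.5 kcal/mol, is higher than that on the E-alkene path, -1.5 kcal/mol. On the same two transition states, the barrier in electronic energy above the reactant at its lowest located minimum at B3LYP-D3(BJ)/def2-SVP in the gas phase on the E-alkene path, 43.2 kcal/mol, is lower than that on the Z-alkene path, 49.2 kcal/mol.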